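`CS/[CH:5]=[CH:9]/[CH:2]=[CH2:1].COC(=O)[CH:7]=[CH2:6]`

Six atoms carry all the change here, and I trace them as a ring: C1, C2, C9, C5, C6, C7, then back to C1. At the saddle point the reacting atoms form exactly this six-membered ring, with the diene s-cis and the approach exo.

I start with the molecules. The diene is `CS/[CH:5]=[CH:9]/[CH:2]=[CH2:1]`. A methylthio group stands on C5, and C1 is the free methylene end. The alkene is `COC(=O)[CH:7]=[CH2:6]`. The ester group stands on C7, and C6 is its methylene end. The product is `COC(=O)[C@H:7]1[CH2:1][CH:2]=[CH:9][C@H:5](SC)[CH2:6]1`.

Now the bonds. C1-C7 forms. C5-C6 forms. That joins the free end of the diene to the carbon that bears the ester group, and the sulfur-bearing carbon to the methylene end of the alkene. Inside the diene, C1-C2 drops to a single bond and C9-C5 drops to a single bond. Between them, C2-C9 rises to a double bond. In the alkene, C7-C6 drops to a single bond. I commit to that: two new bonds, one new double bond, a cyclohexene as drawn.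

The saddle point and the minima on both sides were optimised at B3LYP-D3(BJ)/def2-SVP. The two other levels are single points on those structures. What does each of them do to the barrier? And how high is the barrier at each?

I need a convention before any energy: what follows is electronic energy at B3LYP-D3(BJ)/def2-SVP in the gas phase wherever nothing else is named, with each barrier counted from the separated molecules.

Shifts come next, and I keep the basis set while the dispersion term is left off. In the calculation, going from B3LYP-D3(BJ)/def2-SVP to B3LYP/def2-SVP//B3LYP-D3(BJ)/def2-SVP, in electronic energy in the gas phase, raises the barrier, counted from the separated molecules, by 11.0 kcal/mol. Then I turn to the other functional with its own basis set, where going from B3LYP-D3(BJ)/def2-SVP to M06-2X/def2-TZVP//B3LYP-D3(BJ)/def2-SVP, in electronic energy in the gas phase, raises the barrier, counted from the separated molecules, by 5.4 kcal/mol.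

Now the barriers themselves, in the same order of levels. The geometry's own level gives a barrier of 10.8 kcal/mol in electronic energy above the separated molecules at B3LYP-D3(BJ)/def2-SVP in the gas phase. Next stands a barrier of 21.7 kcal/mol in electronic energy above the separated molecules at B3LYP/def2-SVP//B3LYP-D3(BJ)/def2-SVP in the gas phase. The third computed value is a barrier of 16.1 kcal/mol in electronic energy above the separated molecules at M06-2X/def2-TZVP//B3LYP-D3(BJ)/def2-SVP in the gas phase.

Reaction energies get their own look. How does the product lie against the two separate molecules? For the geometry's own level I find a reaction energy of -45.0 kcal/mol in electronic energy between the separate, relaxed molecules of the two sides at B3LYP-D3(BJ)/def2-SVP in the gas phase. The second entry is a reaction energy of -35.6 kcal/mol in electronic energy between the separate, relaxed molecules of the two sides at B3LYP/def2-SVP//B3LYP-D3(BJ)/def2-SVP in the gas phase. The third is a reaction energy of -43.6 kcal/mol in electronic energy between the separate, relaxed molecules of the two sides at M06-2X/def2-TZVP//B3LYP-D3(BJ)/def2-SVP in the gas phase.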